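`CCC[C@H:1]([CH3:5])[O:8][CH:4]=[O:7]`

The forecaster pictured a ring on first seeing the structures, and it thought that the carbonyl oxygen O7 would reach over to a hydrogen of the methyl carbon C5. Before going on with that reasoning, here is what the drawing itself says. The reactant is `CCC[C@H](C)OC=O`, with labels `CCC[C@H:1]([CH3:5])[O:8][CH:4]=[O:7]`. C1 carries the propyl chain, the methyl carbon C5 and the ester oxygen O8. O8 is joined to the formyl carbon C4, and C4 is joined to O7. The products are `[CH2:5]=[CH:1]CCC` and `[O:8]=[CH:4][OH:7]`. To get there, H5-O7 forms, H5-C5 breaks and C1-O8 breaks. The reacting atoms C1, C5, H5, O7, C4 and O8 make a ring of six atoms at the transition state.

Now the forecast. The forecaster reasoned that the barrier would have two sources: the ring has to be reached with the hydrogen turned toward O7, and the breaking bonds were thought to be strong. It thought that the secondary carbon C1 should take a bit off the value it assumed for this class of elimination. For the geometry, the forecaster expected C1-O8 to be stretched well beyond its resting length, because it pictured cation-like character on C1. The forecaster expected H5 to be only part way across, so that H5-O7 should still be long. Weighing an advanced carbon-oxygen cleavage against a hydrogen transfer near its midpoint, the forecaster judged that the transition state would be central.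

On to the computed structure, geometry first. The optimised saddle point has a single imaginary frequency of 1273i cm-1, and the path has a single stage. For the bond from carbon to the ester oxygen, the starting point is a C1-O8 distance of 1.46 Å at the reactant end of the path, and the saddle point shows a C1-O8 distance of 2.09 Å at the transition state. On this length: the forecast of 2.00 Å for C1-O8 was 0.09 Å too short, which counts as a hit. The hydrogen comes next. It begins with an H5-C5 distance of 1.10 Å at the reactant end of the path and sits at the saddle point with an H5-C5 distance of 1.30 Å at the transition state. Its new partner is found at an H5-O7 distance of 1.33 Å, on the way to an H5-O7 distance of 0.98 Å at the product end of the path. The blind forecast of 1.30 Å for H5-O7 at the transition state was 0.03 Å too short, which counts as a hit.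

What moves in the imaginary mode? Here of the stretching of the three forming and breaking bonds in the imaginary mode, H5-O7 makes up 51%, and of the stretching of the three forming and breaking bonds in the imaginary mode, H5-C5 makes up 47%. For the third bond, of the stretching of the three forming and breaking bonds in the imaginary mode, C1-O8 makes up 1%.

Note to self on definitions: the charges are IAO charges and the bond orders are of Wiberg's kind, in the IAO basis, at B3LYP-D3(BJ)/def2-SVP. Around the ring, the calculation finds an H5-O7 bond order of 0.35 at the transition state, an H5-C5 bond order of 0.49 and a C1-O8 bond order of 0.30. The bonds that only change order show a C5-C1 bond order of 1.36, an O8-C4 bond order of 1.50 and a C4-O7 bond order of 1.45. Charges, each atom at both places: O8 goes from O8 with a charge of -0.34 e at the reactant end of the path to O8 with a charge of -0.49 e at the transition state, and the hydrogen from H5 with a charge of 0.15 e at the reactant end of the path to H5 with a charge of 0.27 e at the transition state. How far along is each bond? H5-O7 has covered 44% of the way to its product bond order; H5-C5 has covered 51% of the way to its product bond order; C1-O8 has covered 66% of the way to its product bond order. As a summary figure, on average the three forming and breaking bonds stand at 54% of their change in bond order. Regarding where the saddle point lies on the path, the blind forecast that the transition state would be central holds: this is a central transition state.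

Energies are left. Convention for these notes: energies are given in electronic energy at M06-2X/def2-TZVP//B3LYP-D3(BJ)/def2-SVP in the gas phase, unless something else is named, and a barrier is counted from the minimum at the reactant end of the path. From reactant to the two products, the computation yields a reaction energy in electronic energy between the minima at the two ends of the path at M06-2X/def2-TZVP//B3LYP-D3(BJ)/def2-SVP in the gas phase that comes to 13.7 kcal/mol. The climb to the saddle point comes out as a barrier of 50.5 kcal/mol in electronic energy above the minimum at the reactant end of the path at M06-2X/def2-TZVP//B3LYP-D3(BJ)/def2-SVP in the gas phase. As for that number, the blind forecast of 41.0 kcal/mol for the barrier in electronic energy above the minimum at the reactant end of the path at M06-2X/def2-TZVP//B3LYP-D3(BJ)/def2-SVP in the gas phase was 9.5 kcal/mol too low.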